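The bonds to be made and broken in `c1coc([C:6]([O:1][CH2:9][C:2]#[CH:3])=[CH2:5])c1>>c1coc([C:6](=[O:1])[CH2:5][CH:3]=[C:2]=[CH2:9])c1` are these: C5-C3 forms, and O1-C9 breaks. The step drawn here, read from left to right, is a propargyl Claisen-type [3,3]-sigmatropic rearrangement to an allene. The reactant is an ether with two unsaturated arms on O1. One arm is the propargyl group: O1 is bonded to the methylene carbon C9, C9 to C2, and C2 is triple-bonded to C3, the alkyne end, which bears one hydrogen. The other arm is a vinyl unit: O1 is bonded to C6, which carries a furan ring and is double-bonded to the methylene end C5. The product is a ketone: O1 is the carbonyl oxygen on C6, the furan ring stands on the same carbon, and the methylene carbon C5 links C6 to a terminal allene made of C3, C2 and C9. At the transition state the reacting atoms form a ring of six atoms. C6-O1 rises to a double bond, and C5-C6 drops to a single bond. C9-C2 rises to a double bond, and C2-C3, triple in the reactant, is a double bond in the product. On the product side C3 bears one hydrogen and C5, and C9 is a methylene end bonded to C2. The energies are electronic, in the gas phase; the geometries come from B3LYP-D3(BJ)/def2-SVP and stay the same at both levels; reaction energies are differences between the reactant and the product, each at its lowest located minimum. At M06-2X/def2-TZVP this step's reaction energy is -22.4 kcal/mol; at ωB97M-V/def2-TZVP it is -25.6 kcal/mol, a shift of -3.2 kcal/mol. For this class (197 counted steps), the median shift is -3.1 kcal/mol and eight of ten fall between -3.8 kcal/mol and -2.7 kcal/mol; this step, one of those counted, lies inside that span. Given a further step of the class, the estimate of the reaction energy at ωB97M-V/def2-TZVP is the value at M06-2X/def2-TZVP less 3.1 kcal/mol; the margin is 0.7 kcal/mol, as far as that span reaches from the median; that margin is on the change of level alone. For this step the rule yields -22.4 kcal/mol less 3.1 kcal/mol, that is -25.5 kcal/mol; the calculation at ωB97M-V/def2-TZVP has -25.6 kcal/mol, 0.1 kcal/mol away, inside the margin.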